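The step under discussion is drawn as `Cl[C:3](=[CH2:6])[CH:1]=[O:2].CS/[CH:8]=[CH:9]/C>>CS[C@@H:8]1[O:2][CH:1]=[C:3](Cl)[CH2:6][C@H:9]1C`. A chlorine atom stands on C3, which also carries the methylene end C6 and is joined to C1, the aldehyde carbon with its oxygen O2. In the other partner, a methylthio group stands on C8 and a methyl group on C9. Two bonds form, C6-C9 and O2-C8. The drawn product is a ring of six atoms that holds O2 and keeps the chlorine on C3. As drawn, C1-O2, C6-C3 and C9-C8 each drop to a single bond, and C3-C1 rises to a double bond.

The step drawn here, read from left to right, is a hetero-Diels-Alder reaction of a heterodiene with an alkene. The group on the alkene carbon without the donor sits under the heterodiene's two inner atoms, and the donor group on the alkene points away from them.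

The saddle point and the minima on both sides were optimised at B3LYP-D3(BJ)/def2-SVP in the gas phase. At the saddle point the reacting atoms form a ring of six atoms, and this transition state is endo. Every other level discussed here is a single point on those structures. How high is the barrier at each of these levels, and how far does the number differ from one level to another? What reaction energy does each level assign to the step? Unless the sentence names something else, read every energy as electronic energy at B3LYP-D3(BJ)/def2-SVP in the gas phase and every barrier as measured from the separated molecules.

The shifts come first, one level at a time. Going from B3LYP-D3(BJ)/def2-SVP to B3LYP/6-31G(d)//B3LYP-D3(BJ)/def2-SVP, in electronic energy in the gas phase, raises the barrier, counted from the separated molecules, by 9.4 kcal/mol. For the level that shares the basis set of the optimisation, going from B3LYP-D3(BJ)/def2-SVP to ωB97X-D/def2-SVP//B3LYP-D3(BJ)/def2-SVP, in electronic energy in the gas phase, raises the barrier, counted from the separated molecules, by 5.3 kcal/mol. With that same functional on another basis set, going from B3LYP-D3(BJ)/def2-SVP to ωB97X-D/6-311+G(d,p)//B3LYP-D3(BJ)/def2-SVP, in electronic energy in the gas phase, raises the barrier, counted from the separated molecules, by 6.6 kcal/mol. On this basis set, the last level in the series brings a third functional, and going from B3LYP-D3(BJ)/def2-SVP to M06-2X/6-311+G(d,p)//B3LYP-D3(BJ)/def2-SVP, in electronic energy in the gas phase, raises the barrier, counted from the separated molecules, by 5.0 kcal/mol.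

Now the barriers themselves, starting from the level of the optimisation. The calculation gives a barrier of 7.7 kcal/mol in electronic energy above the separated molecules at B3LYP-D3(BJ)/def2-SVP in the gas phase. The first single point yields a barrier of 17.1 kcal/mol in electronic energy above the separated molecules at B3LYP/6-31G(d)//B3LYP-D3(BJ)/def2-SVP in the gas phase. Next in the series stands a barrier of 13.0 kcal/mol in electronic energy above the separated molecules at ωB97X-D/def2-SVP//B3LYP-D3(BJ)/def2-SVP in the gas phase. The saddle point then carries a barrier of 14.3 kcal/mol in electronic energy above the separated molecules at ωB97X-D/6-311+G(d,p)//B3LYP-D3(BJ)/def2-SVP in the gas phase. The series closes with a barrier of 12.7 kcal/mol in electronic energy above the separated molecules at M06-2X/6-311+G(d,p)//B3LYP-D3(BJ)/def2-SVP in the gas phase.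

The second question concerns the two ends of the step, taken in the same order of levels. The optimisation level assigns a reaction energy of -33.4 kcal/mol in electronic energy between the separate, relaxed molecules of the two sides at B3LYP-D3(BJ)/def2-SVP in the gas phase. The first single point yields a reaction energy of -24.0 kcal/mol in electronic energy between the separate, relaxed molecules of the two sides at B3LYP/6-31G(d)//B3LYP-D3(BJ)/def2-SVP in the gas phase. Next comes a reaction energy of -37.8 kcal/mol in electronic energy between the separate, relaxed molecules of the two sides at ωB97X-D/def2-SVP//B3LYP-D3(BJ)/def2-SVP in the gas phase. The following entry is a reaction energy of -32.7 kcal/mol in electronic energy between the separate, relaxed molecules of the two sides at ωB97X-D/6-311+G(d,p)//B3LYP-D3(BJ)/def2-SVP in the gas phase. The last level assigns a reaction energy of -35.6 kcal/mol in electronic energy between the separate, relaxed molecules of the two sides at M06-2X/6-311+G(d,p)//B3LYP-D3(BJ)/def2-SVP in the gas phase.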